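Which bonds have to be made and broken in `O=C(O)[C@@H:5]1[CH:1]=[CH:3][CH2:2]1>>O=C(O)/[CH:5]=[CH:1]/[CH:3]=[CH2:2]`? The step drawn here, read from left to right, is an electrocyclic ring opening of a cyclobutene. Take the labels one at a time, and you can answer from the drawing alone.

Start on the left. What is the molecule? It is a ring of four carbons with a carboxylic acid group on it. C5 is joined to C1 and to C2, C1 is double-bonded to C3, and C3 is joined to C2, which brings the ring back round to C5.

Now look to the right. What do you find there? You find an open chain: the acid group on C5, a double bond between C5 and C1, a single bond between C1 and C3, and a double bond between C3 and C2, with C2 as a methylene end.

Compare the two drawings bond by bond. C5-C2 breaks, and that is the bond that opens the ring. C5-C1 rises to a double bond. C3-C2 rises to a double bond. C1-C3 drops to a single bond. Does any new pair of atoms become bonded? The answer is no: every link in the chain on the right is already present in the ring on the left. Do any hydrogens move? Count them and you will see that they stay where they are: one each on C5, C1 and C3, and two on C2.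

What do the reacting atoms bear, then? Look at the two ends of the bond that breaks. C5 carries the acid group and one hydrogen, and it is drawn as a stereocentre. C2 is a methylene carbon with two hydrogens and no other group. Between them, C1 and C3 each carry one hydrogen. C1 is the ring neighbour of the substituted carbon, and C3 is the neighbour of the methylene carbon. On the right, C5 is a stereocentre no more, and the double bond between C5 and C1 is drawn trans, with the acid group and C3 on opposite sides. The acid group keeps all its own bonds as drawn, and it stays on C5 from left to right.

Counted from the minimum at the reactant end of the path, the energies are electronic, at B3LYP-D3(BJ)/def2-SVP in the gas phase; how far a bond has come is measured by the share made of its change in Wiberg bond order from end to end of the path. 30.4 kcal/mol up to the saddle point, -13.6 kcal/mol from end to end of the path. At the saddle point C5-C2 measures 2.14 Å (bond order 0.59). The breaking bond has come 43% of its way at the saddle point; the 210 steps of its class computed alike show a median of 45%, eight of ten between 41% and 49%: this step lies inside that span. Of these steps the half with a reaction energy of -9.5 kcal/mol or under has its saddle points at a median of 46%, the other half at 43%: 3 points apart, the more downhill half the further along, but step by step no tie bears it out (a correlation of +0.08 between reaction energy and progress): in this class the two halves do not part clearly; this step is of the more downhill half. Three classes computed alike, in the order of their median reaction energies, each with that median and with the median of how far the bonds have come at its saddle points: 233 steps of the kind a 1,3-dipolar cycloaddition of a diazo compound to an alkyne: -44.0 kcal/mol, 27%; 90 steps of the kind a [3,3]-sigmatropic rearrangement of an allylic imidate to an amide (the Overman type): -19.1 kcal/mol, 45%; this step's own class, 210 steps: -9.5 kcal/mol, 45%. In this step's class the bonds have come within 4 points of the class's median in eight of ten or more of the steps: so much to allow for on a next step of the class.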